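The bonds to be made and broken can be read from the drawing `CC(C)C[C:7](=[O:2])[CH2:3][B:6]1OCCCO1>>CC(C)C[C:7]([O:2][B:6]1OCCCO1)=[CH2:3]`: B6-O2 forms and B6-C3 breaks. In the reactant, O2 is the carbonyl oxygen on C7, and C3 is a methylene carbon standing between C7 and B6. In the product, C3-C7 rises to a double bond and C7-O2 drops to a single bond. C3 carries two hydrogens on both sides, so no hydrogen moves. No formal charge stands in either structure. Boron has three neighbours in each drawing: one carbon and two oxygens at the start, three oxygens at the end. The ring around boron has six atoms, two of them oxygen, and it is drawn alike on both sides, as is the branched alkyl chain. As drawn, from left to right, this step is a 1,3-shift of boron from carbon to oxygen in an alpha-boryl ketone.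

Between these two minima lies one saddle point, and its barrier can be quoted as several numbers. How high is it in bare electronic energy? Where does it stand once zero-point energy, enthalpy and free energy are counted? How far does it move when the same structures are evaluated with other functionals and basis sets?

The level is ωB97M-V/def2-TZVP//B3LYP-D3(BJ)/def2-SVP in the gas phase, the energies are given in electronic energy and a barrier is counted from the reactant at its lowest located minimum, unless something else is named. For the bare electronic energy, the calculation gives a barrier of 26.1 kcal/mol at ωB97M-V/def2-TZVP//B3LYP-D3(BJ)/def2-SVP in the gas phase, in electronic energy, above the reactant at its lowest located minimum. Zero-point energy enters next, and the saddle point then has a barrier of 24.7 kcal/mol at ωB97M-V/def2-TZVP//B3LYP-D3(BJ)/def2-SVP in the gas phase, in electronic energy with zero-point energy, above the reactant at its lowest located minimum. Going from electronic energy to electronic energy with zero-point energy at B3LYP-D3(BJ)/def2-SVP in the gas phase lowers the barrier, counted from the reactant at its lowest located minimum, by 1.4 kcal/mol. Enthalpy is the next kind, with a barrier of 24.2 kcal/mol at ωB97M-V/def2-TZVP//B3LYP-D3(BJ)/def2-SVP in the gas phase, in enthalpy, above the reactant at its lowest located minimum. Going from electronic energy to enthalpy at B3LYP-D3(BJ)/def2-SVP in the gas phase lowers the barrier, counted from the reactant at its lowest located minimum, by 1.9 kcal/mol.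

The free energy of activation is the difference in Gibbs free energy between the saddle point and the reactant minimum, the quantity that enters the rate constant of transition-state theory. With all modes harmonic, the step has a barrier of 26.1 kcal/mol at ωB97M-V/def2-TZVP//B3LYP-D3(BJ)/def2-SVP in the gas phase, in free energy (harmonic, 1 atm), above the reactant at its lowest located minimum. Going from electronic energy to free energy (harmonic, 1 atm) at B3LYP-D3(BJ)/def2-SVP in the gas phase moves the barrier, counted from the reactant at its lowest located minimum, by 0.0 kcal/mol: the two values count as about the same. The treatment of the low modes comes next and yields a barrier of 25.6 kcal/mol at ωB97M-V/def2-TZVP//B3LYP-D3(BJ)/def2-SVP in the gas phase, in free energy (low modes after Grimme, 1 atm), above the reactant at its lowest located minimum. Going from electronic energy to free energy (low modes after Grimme, 1 atm) at B3LYP-D3(BJ)/def2-SVP in the gas phase moves the barrier, counted from the reactant at its lowest located minimum, by 0.5 kcal/mol: the two values count as about the same. The standard state is the remaining choice among the kinds of energy. Harmonic modes then give a barrier of 26.1 kcal/mol at ωB97M-V/def2-TZVP//B3LYP-D3(BJ)/def2-SVP in the gas phase, in free energy (harmonic, 1 M), above the reactant at its lowest located minimum. With the low modes treated as before, the saddle point has a barrier of 25.6 kcal/mol at ωB97M-V/def2-TZVP//B3LYP-D3(BJ)/def2-SVP in the gas phase, in free energy (low modes after Grimme, 1 M), above the reactant at its lowest located minimum.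

The geometries now stay fixed, and the method that evaluates them changes. One set of structures, the saddle point and the minima on both sides as optimised at B3LYP-D3(BJ)/def2-SVP, gives a barrier in electronic energy above the reactant at its lowest located minimum in the gas phase of 27.5 kcal/mol at B3LYP-D3(BJ)/def2-SVP, 27.3 kcal/mol at M06-2X/6-311+G(d,p), 26.5 kcal/mol at ωB97X-D/def2-SVP and 26.1 kcal/mol at ωB97M-V/def2-TZVP. Each alternative can be set against the level that produced the geometries. From B3LYP-D3(BJ)/def2-SVP to M06-2X/6-311+G(d,p)//B3LYP-D3(BJ)/def2-SVP the barrier, counted from the reactant at its lowest located minimum, moves by 0.2 kcal/mol: the two values count as about the same; both barriers are in electronic energy in the gas phase. From B3LYP-D3(BJ)/def2-SVP to ωB97X-D/def2-SVP//B3LYP-D3(BJ)/def2-SVP the barrier, counted from the reactant at its lowest located minimum, moves by 1.0 kcal/mol: the two values count as about the same; both barriers are in electronic energy in the gas phase.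

Where does the step lead once the saddle point is passed? The step has a -11.2 kcal/mol reaction energy at ωB97M-V/def2-TZVP//B3LYP-D3(BJ)/def2-SVP in the gas phase, in electronic energy, between the minima at the two ends of the path. The same path shows a -12.3 kcal/mol reaction energy at B3LYP-D3(BJ)/def2-SVP in the gas phase, in electronic energy, between the minima at the two ends of the path.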